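The forecaster could see the drawing of the reaction, the bonds that change, the level and the medium. It could see no number from the calculation. The reaction as drawn is `ClC(Cl)(Cl)[C:6]([O:8][C@H:5](c1ccc(Br)cc1)[CH:4]=[CH2:3])=[NH:9]>>ClC(Cl)(Cl)[C:6](=[O:8])[NH:9][CH2:3]/[CH:4]=[CH:5]/c1ccc(Br)cc1`. As drawn, from left to right, this step is a [3,3]-sigmatropic rearrangement of an allylic imidate to an amide (the Overman type).

Start with the left side. C5 carries a hydrogen and the bromophenyl ring, and it is bonded to O8 and to C4. C4 is doubly bonded to the terminal carbon C3. O8 is bonded to C6, which carries the trichloromethyl group and a double bond to N9, an imine nitrogen with one hydrogen on it. Read from N9 to C3, that makes a chain of six atoms: N9, C6, O8, C5, C4, C3. Going to the right side, N9-C3 forms and O8-C5 breaks. C6-O8 rises to a double bond, while N9-C6 drops to a single bond. The right side is an amide with the trichloromethyl group on its carbonyl carbon. In the allyl part, C5-C4 rises to a double bond and C4-C3 drops to a single bond. C3 ends up as a methylene group on N9, and N9 keeps its hydrogen. C5 is a stereocentre on the left and an alkene carbon on the right, with the new alkene drawn trans.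

The forecaster reasoned that a weak imidate would be exchanged for a strong amide and that the new alkene would be conjugated with the aryl ring. It reasoned that so large a driving force should pull the transition state toward the reactant side. The forecaster expected partial positive charge at C5 to spread into the aryl ring as the carbon-oxygen bond stretched. It argued that the trichloromethyl group should make the imidate oxygen a better leaving partner. To the forecaster the same group would make the nitrogen a softer and less basic nucleophile. The forecaster pictured a transition state with the breaking carbon-oxygen bond stretched and the forming nitrogen-carbon bond still long. The forecaster thought that the benzylic position and the electron-poor imidate should lower the barrier relative to simple alkyl cases. It concluded that the transition state would be early. It guessed one figure for the barrier and one distance for each of the two bonds.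

Now the calculation. The reacting atoms form a ring of six atoms at the transition state, and its shape is a chair. How far apart are the reacting atoms there? The bond that must break begins with an O8-C5 distance of 1.44 Å at the reactant end of the path. The transition state has an O8-C5 distance of 2.02 Å at the transition state. The forecast of 1.98 Å for O8-C5 was 0.04 Å too short, which counts as a hit. The bond that must form shows an N9-C3 distance of 2.39 Å. The forecast of 2.38 Å for N9-C3 was 0.01 Å too short, which counts as a hit. Its finished form has an N9-C3 distance of 1.45 Å at the product end of the path.

Distances are one measure, and electron sharing is another. By bond order is meant the Wiberg bond order in the IAO basis, by charge the IAO charge, at B3LYP-D3(BJ)/def2-SVP. The optimised structure has a bond order of 0.20 for N9-C3 at the transition state and a bond order of 0.33 for O8-C5. What about the other bonds of the ring? The carbonyl side shows a bond order of 1.36 for C6-O8, beside a bond order of 1.62 for N9-C6. The allyl part shows a bond order of 1.31 for C5-C4 and a bond order of 1.62 for C4-C3.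

How far has each reacting bond come? N9-C3 stands at 20% of its change in bond order, and O8-C5 stands at 62% of its change in bond order. The two forming and breaking bonds have made 41% of their change in bond order on average. The blind forecast that the transition state would be early does not hold: this is a central transition state. At the transition state, O8-C5 is further along than N9-C3. Along the path the bonds change in one stage.

The charges on three ring atoms come next. The nitrogen has -0.47 e on N9 at the reactant end of the path and -0.46 e on N9 at the transition state. The terminal carbon has -0.27 e on C3 at the reactant end of the path and -0.16 e on C3 at the transition state. The oxygen has -0.33 e on O8 at the reactant end of the path and -0.46 e on O8 at the transition state.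

That leaves the energy of the step. Barriers are counted from the minimum at the reactant end of the path; unless something else is named they are given in electronic energy, in the gas phase, at ωB97M-V/def2-TZVP//B3LYP-D3(BJ)/def2-SVP. For the whole step the calculation has a reaction energy in electronic energy between the minima at the two ends of the path at ωB97M-V/def2-TZVP//B3LYP-D3(BJ)/def2-SVP in the gas phase that comes to -19.4 kcal/mol. How high is the climb? It comes out as a barrier of 32.5 kcal/mol in electronic energy above the minimum at the reactant end of the path at ωB97M-V/def2-TZVP//B3LYP-D3(BJ)/def2-SVP in the gas phase. The blind forecast of 26.5 kcal/mol for the barrier in electronic energy above the minimum at the reactant end of the path at ωB97M-V/def2-TZVP//B3LYP-D3(BJ)/def2-SVP in the gas phase was 6.0 kcal/mol too low.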